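Let us start with what the forecaster had in front of it. It had the structures, the bonds that change, the level and the medium, and it had no number from the calculation. We put the same reaction on the board: `C[C@@:7]12[CH:5]=[CH:11][C@@H:2]([CH2:9][CH2:1]1)[C:4](C)=[C:8]2C#N>>C[c:7]1[cH:5][cH:11][cH:2][c:4](C)[c:8]1C#N.[CH2:9]=[CH2:1]`.

The step drawn here, read from left to right, is a retro-Diels-Alder loss of an alkene from a bicyclooctadiene to an arene.

Let us read the left-hand structure atom by atom. C7 carries a methyl group and is bonded to C5, C8 and C1. C2 carries one hydrogen and is bonded to C11, C4 and C9. C9 and C1 are the two methylene carbons of the bridge that joins C2 to C7. C8 carries the cyano group and C4 carries a methyl group, and these two atoms share one drawn double bond, while C5 and C11 share the other. The two ends of the bridge are unlike in the drawing: one is attached to a carbon with a methyl group and no hydrogen, the other to a carbon with a hydrogen. As drawn, C7-C1 and C2-C9 break, and C9-C1 rises to a double bond in the ethylene that leaves. In the product, the cyano group on C8 has the methyl-bearing atoms C7 and C4 as neighbours.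

What the drawing holds back is how high the path climbs, how long the two breaking bonds are at the transition state, and what that transition state looks like. Those are the questions the forecaster had to reason out from the structures alone.

The forecaster reasoned that two sigma bonds would trade for a pi bond in ethylene plus a benzene ring. It expected a strong driving force from that trade, and it concluded that the transition state should be early. It pictured the breaking bonds as only modestly stretched at that point. The forecaster judged that the two breaking bonds would be unequal. It reasoned, probably mistakenly, that partial charge or radical character at the quaternary C7 could lean on the neighbouring cyano-bearing carbon; that would be the middle carbon of an allyl unit, in which such character spreads to C4 rather than onto C8. It expected C7-C1 to run ahead and to be the longer bond at the transition state. It expected C2-C9 to lag somewhat behind. The forecaster reasoned that the gain of the benzene ring would lower the barrier. It thought that the methyl and cyano groups should shave a little more off through partial character at C7 and C2.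

Now we turn to the calculation, and we begin with the climb. How high is it? Here the level is ωB97M-V/def2-TZVP//B3LYP-D3(BJ)/def2-SVP in the gas phase, energies are told in electronic energy and a barrier is measured from the minimum at the reactant end of the path, save where something else is named. For this step the calculation gives a 36.4 kcal/mol barrier at ωB97M-V/def2-TZVP//B3LYP-D3(BJ)/def2-SVP in the gas phase, in electronic energy, above the minimum at the reactant end of the path. The blind forecast of 31.0 kcal/mol for the barrier in electronic energy above the minimum at the reactant end of the path at ωB97M-V/def2-TZVP//B3LYP-D3(BJ)/def2-SVP in the gas phase turned out 5.4 kcal/mol too low. For the step as a whole, the computed path has a reaction energy of 1.4 kcal/mol at ωB97M-V/def2-TZVP//B3LYP-D3(BJ)/def2-SVP in the gas phase, in electronic energy, between the minima at the two ends of the path. At this level, in electronic energy between those minima, the step falls short of the strong driving force that the forecaster expected.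

Let us go to the transition state itself. The optimised structure has a single imaginary frequency of 537i cm-1. We take the bond at the methyl-bearing C7 next. It begins with a C7-C1 distance of 1.57 Å at the reactant end of the path, and the transition state has a C7-C1 distance of 2.11 Å at the transition state. The forecast of 2.32 Å for C7-C1 turned out 0.21 Å too long. Over at C2, the other breaking bond begins with a C2-C9 distance of 1.57 Å at the reactant end of the path, and the transition state has a C2-C9 distance of 2.11 Å at the transition state. The forecast of 2.18 Å for C2-C9 turned out 0.07 Å too long, which counts as a hit. Side by side on the board, C7-C1 at the transition state, 2.11 Å, and C2-C9, 2.11 Å, are about the same. In the motion across the top of the path, C7-C1 makes up 49% of the stretching of the two breaking bonds in the imaginary mode, and C2-C9 makes up 51% of the stretching of the two breaking bonds in the imaginary mode.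

How far has each bond come, and what does the whole structure look like? By bond order is meant the Wiberg bond order in the IAO basis, by charge the IAO charge, at B3LYP-D3(BJ)/def2-SVP. The two breaking bonds stand at a bond order of 0.46 for C7-C1 at the transition state and a bond order of 0.46 for C2-C9. In the departing fragment we read a bond order of 1.43 for C9-C1. Around C7, the ring has a bond order of 1.19 for C7-C5 and a bond order of 1.13 for C7-C8. Around C2, it has a bond order of 1.21 for C11-C2 and a bond order of 1.19 for C2-C4. The two double bonds of the drawing come with a bond order of 1.67 for C5-C11 and a bond order of 1.52 for C4-C8.

Now the progress of the two breaking bonds along the path. C7-C1 has made 51% of its change in bond order, and C2-C9 has made 51% of its change in bond order. Along the path C2-C9 and C7-C1 change together, and at the transition state, C2-C9 and C7-C1 are about equally far along. The path runs in one stage. On average the two breaking bonds stand at 51% of their change in bond order at the transition state. The blind forecast that the transition state would be early does not hold: this is a central transition state.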